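`FC(F)[C:1]#[N+:4][S-:9].O=C/[CH:7]=[CH:8]/c1ccco1`

How do these two molecules join into one ring, and how high is the barrier on the way?

Let us take it slowly and begin with what the drawing shows. In the nitrile sulfide, C1 carries the difluoromethyl group and is triple-bonded to N4. N4 bears the formal positive charge and is bonded to S9, which bears the formal negative charge. In the other molecule, C7 and C8 are the two carbons of the double bond: C7 carries the aldehyde group and C8 carries the furan ring. Here is the whole reaction as drawn: `FC(F)[C:1]#[N+:4][S-:9].O=C/[CH:7]=[CH:8]/c1ccco1>>O=C[C@@H:7]1[C:1](C(F)F)=[N:4][S:9][C@H:8]1c1ccco1`.

As drawn, from left to right, this step is a 1,3-dipolar cycloaddition of a nitrile sulfide to an alkene.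

Now compare the two sides atom by atom. On the right, C1 is joined to C7, so C1-C7 is a new bond. S9 is joined to C8, so S9-C8 is a new bond as well. C7-C8 drops to a single bond. C1-N4, drawn triple on the left, stands double on the right. The difluoromethyl group stays on C1, the aldehyde group stays on C7, and the furan ring stays on C8. The product as drawn contains a new five-membered ring beside the furan.

To follow the path, we need a yardstick for energies and one for bonds. Keep in mind that what follows is electronic energy at B3LYP-D3(BJ)/def2-SVP in the gas phase wherever nothing else is named, with each barrier counted from the complex of the two partners. Also, by bond order is meant the Wiberg bond order in the IAO basis.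

Where does the transition state lie? The transition state comes at 32% of the stretch of the path in which the bonds change, and judged by how far the bond changes have come, the transition state is early. Look there at C1-C7 and S9-C8: at 32% of the stretch of the path in which the bonds change the electronic energy at B3LYP-D3(BJ)/def2-SVP in the gas phase is 9.9 kcal/mol above the complex of the two partners, with C1-C7 at 2.14 Å (bond order 0.31), S9-C8 at 2.87 Å (0.23). Computed for this step is a barrier in electronic energy above the complex of the two partners at B3LYP-D3(BJ)/def2-SVP in the gas phase that comes to 9.9 kcal/mol. Beside it stands a barrier in electronic energy above the complex of the two partners at ωB97M-V/def2-TZVP//B3LYP-D3(BJ)/def2-SVP in the gas phase that comes to 11.8 kcal/mol.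

Do the two new bonds change in one go or one after the other? Along the path the bonds change in one stage. C1-C7 reaches half of its change at 41% of the stretch of the path in which the bonds change, and S9-C8 reaches half of its change at 54% of that stretch.

Turn then to C1-C7 and S9-C8 at one more point: at 99% of the stretch of the path in which the bonds change the electronic energy at B3LYP-D3(BJ)/def2-SVP in the gas phase is 21.6 kcal/mol below the complex of the two partners, with C1-C7 at 1.54 Å (bond order 0.94), S9-C8 at 2.05 Å (0.83).

At 99% of that stretch the path is not yet at its end: the energy there lies 5.5 kcal/mol above the minimum at the product end of the path. The calculation gives a reaction energy in electronic energy between the minima at the two ends of the path at B3LYP-D3(BJ)/def2-SVP in the gas phase that comes to -27.1 kcal/mol. For steps much like this one the more reliable ωB97M-V/def2-TZVP puts the reaction energy about 13 kcal/mol lower than B3LYP-D3(BJ)/def2-SVP does, which would make it about -40 kcal/mol for this step.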